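Which bonds have to be made and broken in `O=[C:6]1[CH:4]=[C:5](C(F)(F)F)[C@@H:1]1C(F)F>>O=[C:6]=[CH:4]/[C:5](C(F)(F)F)=[CH:1]\C(F)F`, and between which labelled atoms? As drawn, from left to right, this step is an electrocyclic ring opening of a cyclobutenone to a vinylketene. Look at the reactant: what does its ring hold? Four carbons make up the ring, in the order C6, C4, C5, C1, and C1 is bonded back to C6. C6 is the carbonyl carbon of the ring ketone. C4 bears a hydrogen and is joined to C5 by the ring's double bond. C5 bears the trifluoromethyl group. C1 is the stereocentre, with a hydrogen and the difluoromethyl group. What has to change? One bond breaks: C6-C1. C4-C5 drops to a single bond, C5-C1 rises to a double bond, and C6-C4 rises to a double bond. And what is new in the product? It is an open chain: C6 now bears two double bonds, one to oxygen and one to C4, and C1 carries its difluoromethyl group on a double bond drawn with that group cis to C4. Counted from the minimum at the reactant end of the path: electronic energies, gas phase, geometries from B3LYP-D3(BJ)/def2-SVP throughout. From B3LYP-D3(BJ)/def2-SVP to B3LYP-D3(BJ)/def2-TZVP this step's barrier goes from 26.8 kcal/mol to 24.5 kcal/mol: by -2.3 kcal/mol. Eight of ten of the 96 steps of its class computed alike show a move between -1.9 kcal/mol and -1.1 kcal/mol, with a median of -1.4 kcal/mol: this step lies under the lower end of that span. The barrier at B3LYP-D3(BJ)/def2-TZVP of a next step computed alike is estimated by its barrier at B3LYP-D3(BJ)/def2-SVP with the class's median added, give or take 0.5 kcal/mol: in the class itself that held for eight of ten or more of the steps. Taken as it is, this step's barrier at B3LYP-D3(BJ)/def2-SVP misses the one at B3LYP-D3(BJ)/def2-TZVP by 2.3 kcal/mol; with the median added the sum reads 25.4 kcal/mol and misses by 0.9 kcal/mol: outside the allowance. This step belongs to the 96 steps counted.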